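How high is the barrier when this cobalt hydride hands its hydrogen to the alkene it holds? Here is the step: `[CoH:3]<-1(<-[P:6](c2ccccc2)(C)C)(<-[C-]#[O+])(<-[CH:2](=[CH2:1]1)CN(C)C(=O)[C@@]1([C@H](CN)C1)c1ccsc1)<-[C-:5]#[O+]>>[Co:3](<-[C-:5]#[O+])(<-[P:6](C)(c1ccccc1)C)([CH2:1][CH2:2]CN(C)C(=O)[C@@]1([C@@H](C1)CN)c1ccsc1)<-[C-]#[O+]`. The step is an insertion of an alkene into a cobalt-hydrogen bond that gives the linear alkyl. Co3 carries the hydride H3 and the side-on alkene C2-C1, and C2 bears a chain leading to an amide, a cyclopropane ring and a thiophene. Around that core, the ligands of Co3 at the start include dimethylphenylphosphine and two carbon monoxide ligands. In the end drawing, C1 sits on Co3 and the former H3 sits on C2, with the phosphine and the carbon monoxide ligands still on the metal. The source of both energies and geometries is a neural network potential, OrbMol v2; OrbMol v2 aims to copy ωB97M-V/def2-TZVPD, and a small network trained at that level on like steps corrected energies and geometries alike. One arrangement of the ligands was computed. All three points were computed with paired spins, as a singlet. No other reactive group of the molecule was tried.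

The forecaster had the drawing, the kind of step, the method and a note on the starting form, but no number. The forecaster noted that the metal began saturated and that the step left it electron-short, with only a linear alkyl on C1 and perhaps a weak contact from a neighbouring carbon-hydrogen bond, so it judged the step uphill or nearly flat. It reasoned that the barrier held the cost of turning the alkene into line with Co3-H3 and then the cost of transferring H3. It judged the turning fairly cheap, as the carbon monoxide ligands pulled back-donation away from the metal and weakened the preference for any one alkene orientation, though it reckoned that some stabilization of the starting minimum was lost. It expected the phosphine, a stronger donor than carbon monoxide, to help slightly by making H3 more hydridic, and to add a modest crowding penalty from its place beside H3. The forecaster also reasoned that delivering H3 to the substituted C2 rather than to a terminal carbon added a little to the barrier, and that the remote amide and thiophene groups mattered only through weak contacts. It pictured a tight saddle point resembling an agostic arrangement, with H3 held near the metal and C2-H3 still long, and it committed to a moderate barrier.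

The measure is gas-phase electronic energy, from the starting form. The calculation finds a saddle point 10.5 kcal/mol above the start. A single initial conformer lies behind the barrier. The guess for the barrier, 13.0 kcal/mol, proved 2.5 kcal/mol too high. Zero-point energy is missing from the electronic energies, and a hydrogen moves in this step. End minus start comes to 0.2 kcal/mol, and the two count as level.

Now the geometry. C2-H3 forms while Co3-H3 and Co3-C2 turn into an agostic contact. At the saddle point C2-H3 is 1.65 Å, at the end 1.17 Å; for C2-H3 in the transition structure the forecast came to 1.70 Å, 0.05 Å too long. Co3-H3 goes from 1.47 Å through 1.49 Å in the transition structure to 1.76 Å; the guess of 1.53 Å for Co3-H3 at the transition state ended up 0.04 Å too long. Co3-C2 is 2.05 Å at the start, 2.09 Å in the transition structure and 2.23 Å at the end. It is not drawn, but at the end H3 and C2 are still held by Co3, an agostic contact. At the saddle point Co3-C1 is 2.04 Å, at the end 1.95 Å. At the saddle point C2-C1 stands at 1.41 Å; it is 1.40 Å at the start and 1.50 Å at the end. At the start Co3-C5 is 1.80 Å, at the saddle point 1.77 Å, at the end 1.76 Å. The angle Co3-H3-C2 is 83° at the saddle point, and the angle C1-Co3-H3 is 86° at the saddle. At the start the alkene lies across the line from Co3 to H3, and at the saddle point it is still partly turned. On Co3, P6 starts beside H3, and at the end it still stands beside H3. The drawing fixed which carbon ends on cobalt, and the calculation did not choose it.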